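`O=[C:6]=[N:4]C[C:5](=O)[CH:8]=O`

N4 is the nitrogen of an isocyanate group, double-bonded to C6, and a methylene links N4 to the ketone carbon C5. C5 also carries the formyl group, whose carbon is C8. C5, C6 and C8 each bear an oxygen drawn with a double bond. The reaction as drawn is `O=[C:6]=[N:4]C[C:5](=O)[CH:8]=O>>O=[C:6]1[N:4]([CH:8]=O)C[C:5]1=O`.

What must change? C5-C6 forms and C8-N4 forms, while C5-C8 breaks. N4-C6 drops to a single bond. The formyl group ends up on N4, and the product holds a four-membered ring of N4, C6, C5 and the methylene carbon.

What would one expect from the structures alone? The forecaster reasoned that the nitrogen lone pair would be the nucleophilic site and that the aldehyde carbon C8 would be its target. It reasoned that C5-C8 would lengthen under this addition, with C5 turning into an acyl-anion-like fragment. It expected that fragment to fall onto C6. The forecaster concluded that C8-N4 would be well formed before C5-C6, with C5-C8 breaking in between. The forecaster pictured this as two stages on a single saddle. The transition state should lie around the middle of the overall change. The forecaster argued that the barrier would have to pay for a broken carbon-carbon bond, a new four-membered ring and a strongly bent isocyanate.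

Now to the calculation. The level is B3LYP-D3(BJ)/def2-SVP in the gas phase and the energies are given in electronic energy, unless something else is named; a barrier is counted from the minimum at the reactant end of the path. By bond order is meant the Wiberg bond order in the IAO basis, by charge the IAO charge.

How long are C5-C6, C8-N4 and C5-C8 at the start of the stretch? 2% into the stretch of the path in which the bonds change, the electronic energy at B3LYP-D3(BJ)/def2-SVP in the gas phase stands at 26.3 kcal/mol above the minimum at the reactant end of the path; C5-C6 is 2.48 Å long (bond order 0.02), C8-N4 is 2.58 Å long (0.02), C5-C8 is 1.73 Å long (0.79).

Where does the transition state lie? The transition state comes at 50% of the stretch of the path in which the bonds change. The blind forecast that the transition state would be central holds: judged by how far the bond changes have come at the transition state, 50% on average (under 40% early, over 60% late), the transition state is central; the per cent of the stretch says where it lies on the way, which is another measure.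

How high is this saddle point? The calculation gives an 84.7 kcal/mol barrier in electronic energy above the minimum at the reactant end of the path at ωB97M-V/def2-TZVP//B3LYP-D3(BJ)/def2-SVP in the gas phase. Beside it stands an 84.6 kcal/mol barrier in electronic energy above the minimum at the reactant end of the path at B3LYP-D3(BJ)/def2-SVP in the gas phase. The blind forecast of 42.0 kcal/mol for the barrier in electronic energy above the minimum at the reactant end of the path at B3LYP-D3(BJ)/def2-SVP in the gas phase was 42.6 kcal/mol too low.

Do the bonds change together or one after the other? Along the path C5-C6 lags behind C5-C8, and along the path C5-C8 changes before C8-N4. The forecast that C5-C8 would break in between the two bond formations therefore does not hold. For the two new bonds, the blind forecast that C8-N4 would change before C5-C6 along the path stays open: the calculation does not settle it. As for the profile, the forecast that the path would run in two stages does not hold: the path runs in one stage.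

How long are C5-C6, C8-N4 and C5-C8 at the close of the stretch? 99% into the stretch of the path in which the bonds change, the electronic energy at B3LYP-D3(BJ)/def2-SVP in the gas phase stands at 25.3 kcal/mol above the minimum at the reactant end of the path; C5-C6 is 1.66 Å long (bond order 0.79), C8-N4 is 1.43 Å long (1.01), C5-C8 is 2.77 Å long (0.01).

At 99% of that stretch the path is not yet at its end: the energy there lies 28.4 kcal/mol above the minimum at the product end of the path. The step comes with a reaction energy of -3.1 kcal/mol in electronic energy between the minima at the two ends of the path at B3LYP-D3(BJ)/def2-SVP in the gas phase.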